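`C/[N:7]=[C:4](\c1ccc(-c2cc(F)cc(F)c2)cc1)[N:6]=[N+:2]=[N-:1]`

Notes on this step, for later use. C4 carries the aryl group, a phenyl ring with a difluorophenyl ring on its far side, and it is double-bonded to N7, which bears the methyl group. Also on C4 sits N6, the first atom of the azide chain N6, N2, N1, and N1 is the free end of that chain. So N7 and N1 are the two ends of an open run of five atoms.

The reaction as drawn: `C/[N:7]=[C:4](\c1ccc(-c2cc(F)cc(F)c2)cc1)[N:6]=[N+:2]=[N-:1]>>C[n:7]1[c:4](-c2ccc(-c3cc(F)cc(F)c3)cc2)[n:6][n:2][n:1]1`

As drawn, from left to right, this step is an azide-tetrazole ring closure.

The new bond is N7-N1, and no bond is drawn as breaking. The product is drawn with a five-membered ring of four nitrogens and one carbon.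

What to expect from the structures alone? The forecaster pictured the azide as somewhat extended in the lowest minimum. It reasoned that rotation about C4-N6 and bending of the azide would precede the closure and count toward the barrier. The forecaster thought the methyl on N7 should help the attack on N1. It judged that the effects of the aryl group would roughly cancel. The forecaster expected a compact, nearly planar transition state. For the reaction energy, the forecaster reasoned that trading a high-energy azide unit for an aromatic ring should decide the outcome. It expected a clearly downhill closure, but thought that lost multiple-bond character would temper the gain.

Now for the height of the climb, under one convention: unless something else is named, an energy here is an electronic energy at ωB97M-V/def2-TZVP on geometries from B3LYP-D3(BJ)/def2-SVP in the gas phase, and a barrier is counted from the reactant at its lowest located minimum. The calculation lands on a 13.8 kcal/mol barrier in electronic energy above the reactant at its lowest located minimum at ωB97M-V/def2-TZVP//B3LYP-D3(BJ)/def2-SVP in the gas phase. The blind forecast of 18.0 kcal/mol for the barrier in electronic energy above the reactant at its lowest located minimum at ωB97M-V/def2-TZVP//B3LYP-D3(BJ)/def2-SVP in the gas phase was 4.2 kcal/mol too high.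

Second zero to check: the path itself, which has a 13.8 kcal/mol barrier in electronic energy above the minimum at the reactant end of the path at ωB97M-V/def2-TZVP//B3LYP-D3(BJ)/def2-SVP in the gas phase.

On to the same geometries at other levels. On the geometries optimised at B3LYP-D3(BJ)/def2-SVP, the saddle point's and those of the minima on both sides, the barrier in electronic energy above the reactant at its lowest located minimum in the gas phase comes to 13.0 kcal/mol at B3LYP-D3(BJ)/def2-SVP, 16.7 kcal/mol at M06-2X/def2-TZVP, 13.5 kcal/mol at PBE0-D3(BJ)/def2-SVP and 13.8 kcal/mol at ωB97M-V/def2-TZVP. Taking the geometry's own level as the reference, going from B3LYP-D3(BJ)/def2-SVP to M06-2X/def2-TZVP//B3LYP-D3(BJ)/def2-SVP, in electronic energy in the gas phase, raises the barrier, counted from the reactant at its lowest located minimum, by 3.7 kcal/mol. On that same reference, going from B3LYP-D3(BJ)/def2-SVP to PBE0-D3(BJ)/def2-SVP//B3LYP-D3(BJ)/def2-SVP, in electronic energy in the gas phase, moves the barrier, counted from the reactant at its lowest located minimum, by 0.5 kcal/mol, which counts as about the same.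

Solvent comes last. Going from the gas phase to a conductor-like polarizable continuum model of acetonitrile at B3LYP-D3(BJ)/def2-SVP, in electronic energy, moves the barrier, counted from the reactant at its lowest located minimum, by 0.6 kcal/mol, which counts as about the same, while going from the gas phase to the SMD (solvation model based on density) continuum model of acetonitrile at B3LYP-D3(BJ)/def2-SVP, in electronic energy, lowers the barrier, counted from the reactant at its lowest located minimum, by 1.3 kcal/mol. With the second solvent, going from the gas phase to a conductor-like polarizable continuum model of toluene at B3LYP-D3(BJ)/def2-SVP, in electronic energy, moves the barrier, counted from the reactant at its lowest located minimum, by 0.3 kcal/mol, which counts as about the same, while going from the gas phase to the SMD (solvation model based on density) continuum model of toluene at B3LYP-D3(BJ)/def2-SVP, in electronic energy, moves the barrier, counted from the reactant at its lowest located minimum, by 0.9 kcal/mol, which counts as about the same.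

That leaves where the step leads. The closure has a reaction energy of -23.3 kcal/mol in electronic energy between the minima at the two ends of the path at ωB97M-V/def2-TZVP//B3LYP-D3(BJ)/def2-SVP in the gas phase. The geometry's own level has a reaction energy of -18.0 kcal/mol in electronic energy between the minima at the two ends of the path at B3LYP-D3(BJ)/def2-SVP in the gas phase. The two sides have a reaction energy of -23.3 kcal/mol in electronic energy between the separate, relaxed molecules of the two sides at ωB97M-V/def2-TZVP//B3LYP-D3(BJ)/def2-SVP in the gas phase. The blind forecast of -15.0 kcal/mol for the reaction energy in electronic energy between the separate, relaxed molecules of the two sides at ωB97M-V/def2-TZVP//B3LYP-D3(BJ)/def2-SVP in the gas phase was 8.3 kcal/mol too high.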